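What could the forecaster see, and what not? It had the two drawn structures, the list of bonds that change, the level and the medium. It had no number of the calculation. The reactant is `[H]/[O+]=[C-:1]/[C:2](=[CH:5]\O)[CH3:7]` and the product is `O[C:1]#[C:2][CH:5](O)[CH3:7]`.

What do the structures say by themselves? In the reactant the methyl carbon C7 is bonded to C2, and C2 is drawn with a double bond to C5, which bears a hydroxy group. C1 bears the other oxygen. In the product C7 is bonded to C5. So C5-C7 forms and C7-C2 breaks. C2, C5 and C7 are the three atoms of the ring at the transition state.

How did the forecaster think about the height of the barrier? The forecaster pictured the reactant as a singlet carbene with an empty orbital on C1. It reasoned that the electrons of the neighbouring double bond would flow into that orbital while the methyl group shifted with its bonding pair. The forecaster argued that the hydroxy group on C5 would help the carbon that receives the methyl group. It thought that the hydroxy group on C1 would already fill the empty orbital in part, so that the pull on the double bond should be weaker. The forecaster held that an alkyl group would migrate more reluctantly than a hydrogen atom. From these reasons it guessed a barrier that should be felt but should not forbid the step.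

How did the forecaster think about the shape of the saddle point? The forecaster assumed that turning a carbene into an alkyne would release much energy. It concluded that the transition state should therefore be early. The methyl group was expected to stay close to C2, and the new contact to C5 was expected to be still long.

What are the distances at the saddle point? The calculation gives 1.97 Å for C5-C7 and 1.83 Å for C7-C2 at the transition state.

How much of each bond is there? A word on definitions: charges are IAO charges and bond orders are Wiberg bond orders in the IAO basis, at B3LYP-D3(BJ)/def2-SVP on the data set's geometries. The calculation gives a bond order of 0.46 for C5-C7 at the transition state and a bond order of 0.49 for C7-C2. On how far each has come: C5-C7 stands at 46% of its change in bond order, and C7-C2 stands at 52% of its change in bond order. For the pair, the two forming and breaking bonds have made 49% of their change in bond order on average. The two other bonds of the list show a bond order of 1.88 for C1-C2 and a bond order of 1.24 for C5-C2; in the drawings the bond from C1 to its oxygen also changes, from double to single.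

How high is the saddle point? For the energies, the level is B3LYP-D3/TZVP in the gas phase and the energies are given in electronic energy, unless something else is named; a barrier is counted from the reactant as the data set optimised it on its own. The energies are the RGD1 data set's own, at B3LYP-D3/TZVP; the set assigned the saddle point to this reaction with a trained classifier and reports no path followed from it at a DFT level; bond orders and charges are ours, at B3LYP-D3(BJ)/def2-SVP on the data set's geometries. The calculation gives a 54.5 kcal/mol barrier in electronic energy at B3LYP-D3/TZVP in the gas phase (above the reactant as the data set optimised it on its own). Between the two sides it gives a reaction energy of -2.0 kcal/mol in electronic energy at B3LYP-D3/TZVP in the gas phase (between the molecules of the two sides, each as the data set optimised it on its own). At this level the calculation thus gives a less favourable reaction energy than the forecaster assumed. For the back reaction it gives a reverse barrier of 56.5 kcal/mol in electronic energy at B3LYP-D3/TZVP in the gas phase (above the product as the data set optimised it on its own).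

What became of the guesses? On the forming bond: the blind forecast of 2.05 Å for C5-C7 at the transition state came out 0.08 Å too long, which counts as a hit. On the breaking bond: the forecast of 1.85 Å for C7-C2 came out 0.02 Å too long, which counts as a hit. On the place of the saddle point between the two sides: the blind forecast that the transition state would be early does not hold: this is a central transition state. On the height: the blind forecast of 28.0 kcal/mol for the barrier in electronic energy at B3LYP-D3/TZVP in the gas phase (above the reactant as the data set optimised it on its own) came out 26.5 kcal/mol too low.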